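`C[N:1]([C:8](c1ccncc1)=[O:9])[SiH:2](C)C>>C/[N:1]=[C:8](\c1ccncc1)[O:9][SiH:2](C)C`

`C[N:1]([C:8](C(F)F)=[O:9])[SiH:2](C)C>>C/[N:1]=[C:8](\C(F)F)[O:9][SiH:2](C)C`

Each of the two reactions drawn here, read from left to right, is a 1,3-shift of a silyl group from nitrogen to oxygen.

The single change between the two structures is the group on C8: the 4-pyridyl member carries a six-membered ring with one ring nitrogen, bound to C8 through the ring carbon opposite that nitrogen, and the difluoromethyl member carries a carbon with two fluorines and one hydrogen. Everything else is common to the two. Each reactant is a tertiary amide: C8 is the carbonyl carbon, double-bonded to O9 and single-bonded to N1, and N1 also bears a methyl group and a dimethylsilyl group, whose silicon, Si2, holds one hydrogen. In each reaction Si2-O9 forms and Si2-N1 breaks. N1-C8 rises to a double bond, and C8-O9 drops to a single bond. The varied group is bonded directly to C8, an atom that keeps its three neighbours, and so it stands next to N1 and O9, the two atoms that lose and gain the bond to Si2. Each product is a silyl imidate: N1 holds the methyl group and the double bond to C8, and O9 holds the dimethylsilyl group.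

One set of geometries, from B3LYP-D3(BJ)/def2-SVP, serves both levels; the barriers are told in electronic energy, in the gas phase; a gap is called only where it is larger than 1.0 kcal/mol; a barrier means, for both members, the height above the reactant at its lowest located minimum.

The barriers at B3LYP-D3(BJ)/def2-SVP are 14.9 kcal/mol for the 4-pyridyl member and 18.4 kcal/mol for the difluoromethyl member; between the two lies a gap of 3.5 kcal/mol, the 4-pyridyl member being the lower.

The 4-pyridyl member comes to a barrier of 14.8 kcal/mol at B3LYP-D3(BJ)/def2-TZVP, the difluoromethyl member to one of 17.9 kcal/mol; the 4-pyridyl member's is the lower by 3.1 kcal/mol.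

The change from B3LYP-D3(BJ)/def2-SVP to B3LYP-D3(BJ)/def2-TZVP moves the 4-pyridyl member's barrier by -0.1 kcal/mol and the difluoromethyl member's by -0.5 kcal/mol; the difluoromethyl member's barrier less the 4-pyridyl member's makes a gap of +3.5 kcal/mol before the change and of +3.1 kcal/mol after, a move of 0.4 kcal/mol.

Across 244 counted pairs of 171 reactions in this class, the median size of a barrier's move is 0.5 kcal/mol, that of a gap's move 0.2 kcal/mol; 0.4 kcal/mol or less holds for eight of ten gaps; of the 162 pairs whose gap is called at B3LYP-D3(BJ)/def2-SVP, the order is kept at B3LYP-D3(BJ)/def2-TZVP by 150, turned round by none and too close to call for 12; the count holds this pair too.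

When a further pair of the class is taken up, carry the gap over from B3LYP-D3(BJ)/def2-SVP to B3LYP-D3(BJ)/def2-TZVP unchanged and allow 0.4 kcal/mol, which covers eight cases of ten; a single barrier is another matter: its median move, 0.5 kcal/mol, is at least twice the gap's, 0.2 kcal/mol; these numbers leave aside how near either level comes to the truth.

The gap of this pair moves by 0.4 kcal/mol, which lies within the 0.4 kcal/mol of eight in ten; the order of the two holds, with the 4-pyridyl member the lower at B3LYP-D3(BJ)/def2-SVP as at B3LYP-D3(BJ)/def2-TZVP.

How often such an estimate holds was counted on some computed cases of the class; for further cases it may hold less often.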